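How does the step `C=CC[C@@H]1C[C@H:4]2[CH:5]=[C:8](C(=O)OC)[C@@H:3]1[O:7][C:9]2=O>>C=CC[C@@H]1C[CH:4]=[CH:5][C:8](C(=O)OC)=[CH:3]1.O=[C:9]=[O:7]` run from its reactant end to its product end, how high is its barrier, and in what order do the two bonds break?

The reactant has a six-membered carbon ring with a lactone bridge across it. The bridge runs from C3 through O7 and C9 to C4, and C9 also carries the carbonyl oxygen. C8 bears the ester group and is bonded to C3. C5 stands next to C4 and is joined to C8 by the ring's double bond. The allyl group sits on the ring carbon next to C3. C4-C9 and C3-O7 break, and C9 and O7 leave as carbon dioxide. C4-C5, C8-C3 and O7-C9 rise to double bonds, and C5-C8 drops to a single bond. The step drawn here, read from left to right, is a retro-Diels-Alder loss of carbon dioxide from the bicyclic adduct of a 2-pyrone and an alkene.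

The forecaster reasoned that two strong bonds would have to break for the step. It thought that the start of the new pi system and of the carbon dioxide bonds would be the only compensation at the transition state. The forecaster argued that conjugation of the ester group with the new diene should lower the barrier somewhat. The forecaster thought C3-O7 the weaker and more polarisable of the two bonds. Stretching it was expected to put partial positive character on C3 beside the developing diene, while stretching C4-C9 would leave negative character on C4, which the forecaster mistakenly thought had less to stabilise it; a negative charge there is in fact conjugated through C5-C8 with the ester group. The forecaster concluded that C3-O7 should change before C4-C9 within one event, with no discrete intermediate. Both bonds would have to lengthen substantially before the cyclic electron flow took over, so the transition state should lie roughly midway on a path with one saddle.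

Now the path. The level is B3LYP-D3(BJ)/def2-SVP in the gas phase and the energies are given in electronic energy, unless something else is named; a barrier is counted from the minimum at the reactant end of the path. Bond orders are Wiberg bond orders in the IAO basis. The atoms to watch are C3, O7, C4 and C9: at 3% of the stretch of the path in which the bonds change the electronic energy at B3LYP-D3(BJ)/def2-SVP in the gas phase is 9.2 kcal/mol above the minimum at the reactant end of the path, with C4-C9 at 1.54 Å (bond order 0.91), C3-O7 at 1.62 Å (0.81).

Where does the transition state lie? The transition state lies at 52% of the stretch of the path in which the bonds change. The blind forecast that the transition state would be central holds: judged by how far the bond changes have come at the transition state, 56% on average (under 40% early, over 60% late), the transition state is central; the per cent of the stretch says where it lies on the way, which is another measure.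

Do C3-O7 and C4-C9 change together or one after the other? The blind forecast that C3-O7 would change before C4-C9 along the path holds: along the path C4-C9 lags behind C3-O7. C3-O7 is half changed at 40% of the stretch of the path in which the bonds change, and C4-C9 is half changed at 58% of that stretch.

On the shape of the profile, the blind forecast that the path would run in one stage holds: the path has a single stage.

How high is the barrier? The calculation gives a 39.0 kcal/mol barrier in electronic energy above the minimum at the reactant end of the path at ωB97M-V/def2-TZVP//B3LYP-D3(BJ)/def2-SVP in the gas phase. The path itself has a 32.3 kcal/mol barrier in electronic energy above the minimum at the reactant end of the path at B3LYP-D3(BJ)/def2-SVP in the gas phase. The blind forecast of 32.0 kcal/mol for the barrier in electronic energy above the minimum at the reactant end of the path at B3LYP-D3(BJ)/def2-SVP in the gas phase was 0.3 kcal/mol too low, which counts as a hit.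

On the other side of the saddle, the bonds to look at are C4-C9 and C3-O7 once more: at 97% of the stretch of the path in which the bonds change the electronic energy at B3LYP-D3(BJ)/def2-SVP in the gas phase is 13.0 kcal/mol above the minimum at the reactant end of the path, with C4-C9 at 2.38 Å (bond order 0.08), C3-O7 at 2.45 Å (0.03). At 97% of that stretch the path is not yet at its end: the energy there lies 20.3 kcal/mol above the minimum at the product end of the path. The step has a reaction energy in electronic energy between the minima at the two ends of the path at B3LYP-D3(BJ)/def2-SVP in the gas phase that comes to -7.3 kcal/mol.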